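Student: If you see only the two drawn molecules, how close can you get to the barrier and to the geometry of the saddle point of this cycloaddition?

Tutor: Let us begin with what the forecaster could see. It had the two reactants, the product, the list of bonds that change, and the level and medium of the calculation. It had no energy, no length and no bond order. The whole reaction reads `COC(=O)[C:3](C#N)=[N+:6]=[N-:5].Cl[C:2]#[CH:8]>>COC(=O)[C@@:3]1(C#N)[N:6]=[N:5][C:2](Cl)=[CH:8]1`. To name the molecules: partner A is `COC(=O)[C:3](C#N)=[N+:6]=[N-:5]`, which bears C3, N5 and N6, and partner B is `[CH:8]#[C:2]Cl`, which bears C2 and C8. In the drawing, C3 carries an ester group and a cyano group and is joined to N6, which is joined to the terminal N5. In the other molecule C2 carries the chlorine and C8 carries a hydrogen. The product is a ring of five atoms. C3-C8 forms and N5-C2 forms, and that closes the ring.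

Now the reasoning. The forecaster reasoned that the two groups on C3 would pull electron density away from it, so that a low vacant orbital would be concentrated there, but it was probably mistaken about that orbital, which in such a diazo compound lies mainly on the nitrogens. It thought that the chlorine would push density toward C8, so that C8 would be the more nucleophilic carbon of the triple bond. The forecaster concluded that donation from C8 into C3 would be the main interaction. From this it expected the carbon-carbon contact to be the tighter one at the saddle point, and it expected the nitrogen-carbon contact to be the longer one. On the energy, the forecaster argued that a triple bond would be stiff and reluctant to bend, and it judged that the polarity match of the two molecules would be only moderate. It guessed a barrier on that footing. With the two lengths it had in mind, the forecaster pictured a saddle point at a central position on the path.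

We turn to the optimised structures, geometry before energy. The reacting atoms form a ring of five atoms at the saddle point, and the path has a single stage. For the carbon-carbon contact the optimised saddle point has C3-C8 measuring 2.25 Å at the transition state. On that distance: the forecast of 2.20 Å for C3-C8 was 0.05 Å too short, which counts as a hit. The other contact appears as N5-C2 measuring 2.21 Å. The forecast of 2.50 Å for N5-C2 was 0.29 Å too long. For scale, the finished ring shows C3-C8 measuring 1.50 Å at the product end of the path and N5-C2 measuring 1.43 Å.

How far along are the bonds at that point? A word on the measure comes in here: bond orders are Wiberg bond orders in the IAO basis and charges are IAO charges, at B3LYP-D3(BJ)/def2-SVP. By that measure, C3-C8 has covered 29% of the way to its product bond order at the transition state, and N5-C2 has covered 27% of the way to its product bond order. For the pair, the two forming bonds have made 28% of their change in bond order on average. As to where the saddle point lies on the path, the blind forecast that the transition state would be central does not hold: the transition state is early.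

What does it cost each molecule to reach that shape? The convention for the energies is this: what follows is electronic energy at ωB97M-V/def2-TZVP on geometries from B3LYP-D3(BJ)/def2-SVP in the gas phase wherever nothing else is named, with each barrier counted from the separated molecules. In the split of the barrier into parts, the electronic distortion energy of partner A at B3LYP-D3(BJ)/def2-SVP in the gas phase, 21.9 kcal/mol, is larger than that of partner B, 11.4 kcal/mol. Against these costs stands an electronic interaction energy of -15.5 kcal/mol between the two distorted partners at the transition state at B3LYP-D3(BJ)/def2-SVP in the gas phase.

That leaves the height of the saddle point itself, and the calculation gives it with several functionals on one set of geometries: on the geometries optimised at B3LYP-D3(BJ)/def2-SVP, the saddle point's and those of the minima on both sides, the barrier in electronic energy above the separated molecules in the gas phase comes to 17.7 kcal/mol at B3LYP-D3(BJ)/def2-SVP, 22.2 kcal/mol at B3LYP/6-31G(d), 20.4 kcal/mol at B3LYP-D3(BJ)/def2-TZVP, 22.1 kcal/mol at M06-2X/6-311+G(d,p) and 22.6 kcal/mol at ωB97M-V/def2-TZVP. Against the value named at the end of that series, the blind forecast of 20.0 kcal/mol for the barrier in electronic energy above the separated molecules at ωB97M-V/def2-TZVP//B3LYP-D3(BJ)/def2-SVP in the gas phase was 2.6 kcal/mol too low.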